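`C[C:2]([CH3:4])=[C:7](C)[C:5](c1ccco1)=[O:1]>>C[C:2](=[CH2:4])/[C:7](C)=[C:5](/c1ccco1)[OH:1]`

`C[C:2]([CH3:4])=[C:7](C)[C:5](C1CC1)=[O:1]>>C[C:2](=[CH2:4])/[C:7](C)=[C:5](/C1CC1)[OH:1]`

The pair shown is made of two reactions of a single class: each time, from left to right as drawn, a [1,5] sigmatropic shift of hydrogen from a methyl group, cis to the carbonyl group, to the oxygen of an enone or enal, giving a dienol.

In both reactions the same named atoms change their bonds, and each label stands for the same atom in each reaction. On the left-hand side of the 2-furyl member and of the cyclopropyl member stands an enone: the carbonyl carbon C5 is double-bonded to O1 and singly bonded to C7, C7 is double-bonded to C2, and C2 bears the methyl carbon C4, which holds H4. On the right-hand side of each stands a dienol, with O1 a hydroxyl oxygen carrying H4 and C4 a methylene end. The right-hand side has a bond that the left-hand side lacks: H4-O1 forms, and H4-C4 is lost. Along the chain, C4-C2 rises to a double bond and C7-C5 rises to a double bond, while C2-C7 drops to a single bond and C5-O1 drops to a single bond. The one group that is changed is the group on C5: the 2-furyl group in the 2-furyl member, the cyclopropyl group in the cyclopropyl member. It is bonded to C5 on both sides: it stands on an atom whose bonds change. The 2-furyl group is a five-membered ring holding one oxygen, joined through a ring carbon; the cyclopropyl group is a three-membered ring of carbon.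

The same structures, optimised at B3LYP-D3(BJ)/def2-SVP, are used for both kinds of energy, and the harmonic frequencies come from that level; neither the level nor the medium changes: each number is a reaction energy at B3LYP-D3(BJ)/def2-SVP in the gas phase; lower means more negative or less positive, and a lower member is named only where the two differ by more than 1.0 kcal/mol; either member's reaction energy is a difference between the reactant and the product, each at its lowest located minimum: right-hand side less left-hand side; each free energy is that of ideal gases at 1 atm and 298.15 K. For the reaction energy in electronic energy the calculation returns 10.6 kcal/mol for the 2-furyl member and 12.1 kcal/mol for the cyclopropyl member, so that the 2-furyl member lies 1.5 kcal/mol lower. In free energy the reaction energy of the 2-furyl member is 11.3 kcal/mol and that of the cyclopropyl member 13.3 kcal/mol, so that the 2-furyl member lies 2.0 kcal/mol lower. The difference, the cyclopropyl member's reaction energy less the 2-furyl member's, is what a formal exchange would cost or give: the cyclopropyl member's reaction forwards together with the 2-furyl member's backwards. From electronic energy to free energy, +0.7 kcal/mol is the shift of the 2-furyl member's reaction energy and +1.2 kcal/mol that of the cyclopropyl member's: the difference goes from +1.5 kcal/mol to +2.0 kcal/mol, a change of 0.5 kcal/mol. In this class, where 148 pairs of 120 reactions are counted, signs aside, the median is 1.3 kcal/mol for a reaction energy's shift and 0.3 kcal/mol for a difference's change, and 0.5 kcal/mol bounds the change in eight pairs out of ten; a lower member is named in electronic energy in 89 pairs; in free energy that member stays lower in 77, gives way in none, and the call is too close in 12; the pairs counted for the class include this pair. For one more pair from the class, the difference in free energy can be put equal to the one in electronic energy, a rule that is off by 0.5 kcal/mol or less eight times out of ten; the lower member stays the lower in 77 of 89 pairs that can be ranked; single reaction energies are shifted at least twice as much, 1.3 kcal/mol against 0.3 kcal/mol in the median; the 0.5 kcal/mol reflects how the differences scatter, not how accurate the harmonic treatment is. The rule, applied to this pair, misses by 0.5 kcal/mol, within the 0.5 kcal/mol allowed; the 2-furyl member stays the lower member, in electronic energy and in free energy.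

How often such an estimate holds was counted on some computed cases of the class; for further cases it may hold less often.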